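Let us start with what the forecaster had on the board. It saw no number of the calculation, and all it had was the structures, the bonds that change, the level and the medium. Here is that drawing for all of us: `C/[N+:7]([CH2-:2])=[CH:3]/[C:6](C)=O.C/[CH:1]=[CH:8]\[N+](=O)[O-]>>C[N:7]1[CH2:2][C@H:1](C)[C@H:8]([N+](=O)[O-])[C@H:3]1[C:6](C)=O`.

As drawn, from left to right, this step is a 1,3-dipolar cycloaddition of an azomethine ylide to an alkene.

Partner A is `[CH2-:2]/[N+:7](C)=[CH:3]\[C:6](C)=O`, which bears C2, C3, C6 and N7, and partner B is `C/[CH:1]=[CH:8]\[N+](=O)[O-]`, which bears C1 and C8. We read partner A along its chain: C2 is the methylene end, bonded to N7, and N7 is double-bonded to C3, which carries the acetyl group through C6. On partner B, C1 carries a methyl group and C8 carries the nitro group, with a double bond between them. Two bonds form, C3-C8 and C2-C1. The drawn product holds a ring of five atoms.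

Now we follow the reasoning from the structures alone. The forecaster reasoned that C2 would carry the bulk of the negative charge, a premise that is probably mistaken, since the acetyl group draws much of that charge onto C3 and the carbonyl oxygen. In line with its premise, it reasoned that the acetyl group would leave C3 much less nucleophilic. The forecaster judged that the nitro group would make C1 the site that a nucleophile attacks. The forecaster concluded that C2-C1 should be the shorter of the two forming bonds at the transition state. It expected C3-C8 to stay considerably longer since, on its premise about the charge, that bond would join two electron-poor positions, though the ylide carbon C3 is in fact probably electron-rich. The forecaster argued that the acetyl group would stabilise the ylide and that the free-energy cost of bringing two molecules together would add to the barrier. The forecaster expected a strongly exergonic step, and it reasoned that the transition state should sit on the early side with both forming bonds still long.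

Now we turn to the calculation and go to the saddle point, which has a single imaginary frequency of 294i cm-1. The optimised structure has a C2-C1 distance of 2.19 Å at the transition state. The forecast of 2.20 Å for C2-C1 is 0.01 Å longer than the calculated value and counts as a hit. The other forming bond stands at a C3-C8 distance of 2.63 Å. The forecast of 2.80 Å for C3-C8 is 0.17 Å longer than the calculated value. For scale, the path ends with a C2-C1 distance of 1.56 Å at the product end of the path and a C3-C8 distance of 1.56 Å. What does the motion across the saddle look like? Of the stretching of the two forming bonds in the imaginary mode, C2-C1 makes up 86%.

How high is this saddle point? The level is B3LYP-D3(BJ)/def2-TZVP//B3LYP-D3(BJ)/def2-SVP in the gas phase, the energies are given in free energy (low modes after Grimme, 1 M) and a barrier is counted from the separated molecules, unless something else is named. Level after level on the same structures (the saddle point and the minima on both sides, from B3LYP-D3(BJ)/def2-SVP), the barrier in free energy (low modes after Grimme, 1 M) above the separated molecules in the gas phase reads 6.5 kcal/mol at B3LYP-D3(BJ)/def2-SVP, 17.2 kcal/mol at B3LYP/6-31G(d), 12.3 kcal/mol at M06-2X/def2-TZVP, 13.8 kcal/mol at ωB97X-D/def2-TZVP and 11.6 kcal/mol at B3LYP-D3(BJ)/def2-TZVP. The blind forecast of 17.0 kcal/mol for the barrier in free energy (low modes after Grimme, 1 M) above the separated molecules at B3LYP-D3(BJ)/def2-TZVP//B3LYP-D3(BJ)/def2-SVP in the gas phase lies 5.4 kcal/mol over the calculated value.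

Across the whole step we have a reaction energy of -28.4 kcal/mol in free energy (low modes after Grimme, 1 M) between the separate, relaxed molecules of the two sides at B3LYP-D3(BJ)/def2-TZVP//B3LYP-D3(BJ)/def2-SVP in the gas phase. What do the partners pay to reach the saddle-point geometry? The electronic distortion energy of partner A at B3LYP-D3(BJ)/def2-SVP in the gas phase, 9.1 kcal/mol, and that of partner B, 8.1 kcal/mol, are about the same. Against that cost stands an electronic interaction energy of -25.0 kcal/mol between the two distorted partners at the transition state at B3LYP-D3(BJ)/def2-SVP in the gas phase.

One question remains on the board: how far have the bonds come? The bond orders are of Wiberg's kind, in the IAO basis and the charges are IAO charges, at B3LYP-D3(BJ)/def2-SVP. For the forming pair we find C2-C1 with a bond order of 0.37 at the transition state and C3-C8 with a bond order of 0.14. In the drawn product C8-C1 drops to a single bond, and so does N7-C3. On the way there the calculation has C8-C1 with a bond order of 1.49 at the transition state. Set against the full change, C2-C1 has made 36% of its change in bond order, and C3-C8 has made 14% of its change in bond order. The two forming bonds have made 25% of their change in bond order on average, with a synchronicity of 0.54 at the transition state. Along the path the bonds change in one stage, and along the path C2-C1 changes before C3-C8. The blind forecast that the transition state would be early holds: the saddle point is early. For steps of this kind the more reliable ωB97M-V/def2-TZVP puts the reaction energy about 14 kcal/mol lower than B3LYP-D3(BJ)/def2-TZVP does, which would make it about -42 kcal/mol in free energy for this step.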